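Which carbon of the alkyne `CC(C)(Cl)[C:2]#[CH:5]` bonds to the carbonyl carbon of the ketene `O=[C:8]=[C:1](F)F` when the two molecules join into a ring?

The answer starts from the atoms that can react. The ketene has C8, which carries the oxygen, and C1, which carries both fluorines. The alkyne has two carbons in its triple bond: C5, which carries the hydrogen, and C2, which carries a carbon with chlorine and two methyl groups. Each ketene carbon must bond to one alkyne carbon, and two pairings exist.

One is the substituted carbon to carbonyl carbon path, `O=[C:8]=[C:1](F)F.CC(C)(Cl)[C:2]#[CH:5]>>CC(C)(Cl)[C:2]1=[CH:5][C:1](F)(F)[C:8]1=O`: here C1-C5 forms and C8-C2 forms, and the product is `CC(C)(Cl)C1=CC(F)(F)C1=O`. The other is the unsubstituted carbon to carbonyl carbon path, `O=[C:8]=[C:1](F)F.CC(C)(Cl)[C:2]#[CH:5]>>CC(C)(Cl)[C:2]1=[CH:5][C:8](=O)[C:1]1(F)F`: here C1-C2 forms and C8-C5 forms, and the product is `CC(C)(Cl)[C:2]1=[CH:5][C:8](=O)[C:1]1(F)F`. Each product holds a four-membered ring. On either path C1-C8 drops to a single bond and C2-C5 drops from a triple to a double bond. Three things are open. What do the two transition states look like? What barrier does each path have? And what tells the two transition states apart?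

Geometry comes next, with the two new bonds of each path. The calculation finds 2.70 Å for C1-C5 and 1.96 Å for C8-C2 at the transition state of the substituted carbon to carbonyl carbon path. Turning to the rival pairing, the optimised structure has 2.81 Å for C1-C2 and 1.98 Å for C8-C5 at the transition state of the unsubstituted carbon to carbonyl carbon path.

Now the heights of the two paths. Unless something else is named, an energy here is an electronic energy at ωB97M-V/def2-TZVP on geometries from B3LYP-D3(BJ)/def2-SVP in the gas phase and a barrier is counted from the separated molecules. The barrier in electronic energy above the separated molecules at ωB97M-V/def2-TZVP//B3LYP-D3(BJ)/def2-SVP in the gas phase on the unsubstituted carbon to carbonyl carbon path, 6.4 kcal/mol, and that on the substituted carbon to carbonyl carbon path, 7.4 kcal/mol, are about the same. Put as a gap, the barrier in electronic energy above the separated molecules at ωB97M-V/def2-TZVP//B3LYP-D3(BJ)/def2-SVP in the gas phase of the substituted carbon to carbonyl carbon path and that of the unsubstituted carbon to carbonyl carbon path lie 1.0 kcal/mol apart, which counts as about the same. On the fork itself, the unsubstituted carbon to carbonyl carbon path and the substituted carbon to carbonyl carbon path lie too close to name a winner. The two products need a word as well: the reaction energy in electronic energy between the separate, relaxed molecules of the two sides at ωB97M-V/def2-TZVP//B3LYP-D3(BJ)/def2-SVP in the gas phase on the unsubstituted carbon to carbonyl carbon path, -75.8 kcal/mol, and that on the substituted carbon to carbonyl carbon path, -76.1 kcal/mol, are about the same.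

What, then, tells the two transition states apart? The bond orders are of Wiberg's kind, in the IAO basis and the charges are IAO charges, at B3LYP-D3(BJ)/def2-SVP. Start with the two ketene carbons, where the same atom can be followed across the fork: the charge on C1 at the transition state of the substituted carbon to carbonyl carbon path, 0.39 e, is more positive than that at the transition state of the unsubstituted carbon to carbonyl carbon path, 0.36 e, and the charge on C8 at the transition state of the unsubstituted carbon to carbonyl carbon path, 0.27 e, and that at the transition state of the substituted carbon to carbonyl carbon path, 0.26 e, are about the same. The alkyne carbons come next, each path in turn. The calculation places 0.03 e on C2 at the transition state of the substituted carbon to carbonyl carbon path and -0.12 e on C5. On the rival path the alkyne carbons carry 0.07 e on C2 at the transition state of the unsubstituted carbon to carbonyl carbon path and -0.17 e on C5.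

Which of the new bonds has come further on each path? C8-C2 is further along than C1-C5 at the transition state of the substituted carbon to carbonyl carbon path, and C8-C5 is further along than C1-C2 at the transition state of the unsubstituted carbon to carbonyl carbon path. Where along the path do these saddle points stand? The transition state is early in both paths.

One pair of barriers remains, taken from the geometry optimisations themselves: the barrier in electronic energy above the separated molecules at B3LYP-D3(BJ)/def2-SVP in the gas phase on the unsubstituted carbon to carbonyl carbon path, 1.4 kcal/mol, is lower than that on the substituted carbon to carbonyl carbon path, 3.0 kcal/mol.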